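The reaction is drawn as `C[C:7]#[N+:1][CH2-:8].COC(=O)O[CH:9]=[CH2:6]>>COC(=O)O[C@@H:9]1[C:7](C)=[N:1][CH2:8][CH2:6]1`. In the left-hand partner, `[CH2-:8][N+:1]#[C:7]C`, C7 carries a methyl group and is joined by a triple bond to N1, the atom with the formal positive charge. N1 also holds C8, a methylene end with the formal negative charge. C7 and C8 are thus the two ends of a chain through N1. In the alkene partner, `[CH2:6]=[CH:9]OC(=O)OC`, C9 and C6 are joined by a double bond. C9 bears one hydrogen and the oxygen of a methyl carbonate group, while C6 is a methylene end with two hydrogens. The substituted carbons of the two partners, C7 and C9, are the pair drawn to bond, and the two methylene ends, C8 and C6, are the other pair. Two bonds form, C7-C9 and C8-C6, and C9-C6 drops to a single bond, while C7-N1 drops to a double bond. The product as drawn holds a five-membered ring. In that ring N1 stands between C7 and C8, the methyl group stays on C7 and the carbonate group stays on C9. The carbonyl group of the carbonate and its methoxy end lie outside the reacting atoms, and they reappear unchanged in the product as drawn.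

As drawn, from left to right, this step is a 1,3-dipolar cycloaddition of a nitrile ylide to an alkene.

Two conventions apply from here on. The level is B3LYP-D3(BJ)/def2-SVP in the gas phase, the energies are given in electronic energy and a barrier is counted from the complex of the two partners, unless something else is named. Throughout, by bond order is meant the Wiberg bond order in the IAO basis.

Where does the transition state lie? The transition state is reached at 42% of the stretch of the path in which the bonds change. The path runs in one stage. The distances to read at that point are those of C7-C9 and C8-C6, the two new bonds. At 42% of the stretch of the path in which the bonds change, the electronic energy at B3LYP-D3(BJ)/def2-SVP in the gas phase is 10.0 kcal/mol above the complex of the two partners, with C7-C9 at 2.40 Å (bond order 0.24), C8-C6 at 2.49 Å (0.25).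

How high is the barrier that the two partners have to pass? The calculation gives a 10.0 kcal/mol barrier at B3LYP-D3(BJ)/def2-SVP in the gas phase, in electronic energy, above the complex of the two partners. Beside it stands a 10.7 kcal/mol barrier at ωB97M-V/def2-TZVP//B3LYP-D3(BJ)/def2-SVP in the gas phase, in electronic energy, above the complex of the two partners.

How far have the bond changes come at the transition state? Judged by how far the bond changes have come at the transition state, 25% on average (under 40% early, over 60% late), the transition state is early; the per cent of the stretch says where it lies on the way, which is another measure.

The next place to look lies beyond the transition state, again at C7 and C9 and at C8 and C6. At 75% of the stretch of the path in which the bonds change, the electronic energy at B3LYP-D3(BJ)/def2-SVP in the gas phase is 12.7 kcal/mol below the complex of the two partners, with C7-C9 at 2.03 Å (bond order 0.69), C8-C6 at 1.99 Å (0.78). From the point at 75% of that stretch the energy has 50.6 kcal/mol yet to fall to the minimum at the product end of the path. Computed for the whole step is a -63.3 kcal/mol reaction energy at B3LYP-D3(BJ)/def2-SVP in the gas phase, in electronic energy, between the minima at the two ends of the path. For steps of this kind the more reliable ωB97M-V/def2-TZVP puts the reaction energy about 8 kcal/mol lower than B3LYP-D3(BJ)/def2-SVP does, which would make it about -71 kcal/mol for this step.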